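At the reactant end of the path, before any bond has started to change, the molecule is `C(=C\c1ncco1)/CB1OCCO1`, and the step as drawn is `c1coc(/[CH:4]=[CH:7]/[CH2:2][B:8]2OCCO2)n1>>c1coc([C@@H:4]([CH:7]=[CH2:2])[B:8]2OCCO2)n1`. The step drawn here, read from left to right, is a 1,3-borotropic shift of an allylboron compound.

The reactant carries two rings joined by a three-carbon chain. One is the cyclic boronate ester of ethylene glycol, a five-membered ring of one boron, two oxygens and two methylene carbons. The other is an oxazole, also a five-membered ring, of three carbons, one oxygen and one nitrogen.

The boron atom of the boronate ring is B8. It has three neighbours: its two ring oxygens and the chain carbon C2. C2 is a methylene carbon with two hydrogens, and its remaining neighbour is C7. C7 bears one hydrogen and is joined by the drawn double bond to C4. C4 bears one hydrogen and the oxazole, which is attached through the ring carbon lying between the ring oxygen and the ring nitrogen.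

The reacting atoms are thus four: B8, C2, C7 and C4. The two drawn structures fix the connectivity at the ends of the path, and the account of the bonds can be read from them directly. B8-C4 forms. B8-C2 breaks. C2-C7 rises to a double bond, and C7-C4 drops to a single bond. No hydrogen changes its carbon: C2 keeps two, while C7 and C4 keep one each. The boron keeps both of its ring oxygens, and the oxazole stays on C4.

The product is `[CH2:2]=[CH:7][C@@H:4]([B:8]1OCCO1)c1ncco1`. In the reactant, the boron and the oxazole stand on opposite ends of the three-carbon chain; in the product, both stand on C4. C7 and C2 now form a vinyl group with C2 as its terminal methylene, and that vinyl group is also attached to C4. C4 therefore carries four different substituents, namely hydrogen, the oxazole, the boron and the vinyl group, and it is drawn as a stereocentre of one configuration. The reactant, as drawn, has no stereocentre.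

How far a bond has come means the share that it has made of its change in Wiberg bond order between the path's two ends; energies are electronic, at B3LYP-D3(BJ)/def2-SVP, in the gas phase, counted from the minimum at the reactant end of the path. 42.9 kcal/mol up to the saddle point, +7.5 kcal/mol from end to end of the path. The saddle point has B8-C4 at 1.85 Å (bond order 0.47) and B8-C2 at 1.93 Å (bond order 0.42). 54%: so far, on the mean, the two forming and breaking bonds have come at the saddle point; over 135 steps of the class, computed alike, the median is 54%, and the middle eight tenths run from 49% to 59%: this step lies inside that span. These steps split at their median reaction energy, +4.5 kcal/mol: the less uphill half has its saddle points at a median of 52%, the other half at 54%: 2 points apart, the less uphill half the less far along, but step by step the tie is weak (a correlation of +0.49 between reaction energy and progress; under +0.50): in this class the two halves do not part clearly; this step is of the more uphill half. Its class beside two others computed alike, in the order of their median reaction energies; each gives that median and the median of how far the bonds have come at the saddle points: 70 steps of the kind a diimide reduction of an alkyne: -89.3 kcal/mol, 15%; 75 steps of the kind a transfer of two hydrogens from formic acid to an imine, drawn as one step: -19.4 kcal/mol, 50%; this step's own class, 135 steps: +4.5 kcal/mol, 54%. On a next step of this step's class allow for 5 points to either side of the class's median: eight of ten or more of its steps lie within that.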